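On seeing `C#[C:7][CH2:1][NH:6][C:3](N)=[O:4]` set beside `C#[C:7][O:4]/[C:3](N)=[NH+:6]\[CH2-:1]`, the forecaster thought of a group wandering across a chain. The alkynyl carbon C7 leaves the methylene carbon C1 and ends up on the carbonyl oxygen O4. As drawn, C1-C7 breaks and C7-O4 forms, and the reacting atoms C1, N6, C3, O4 and C7 make up a ring of five atoms on the way.

How willing is C7 to move? The forecaster reasoned that an alkynyl group should migrate poorly. It argued that the bond between the alkynyl carbon and the saturated methylene carbon would be strong. It thought that the migrating atom would bring no lone pair to the bridging position, so that the bridged arrangement should win hardly any stabilization.

What waits on the other side? The forecaster judged the product to be forbidding. It mistakenly pictured C1 as a bare carbanion next to a positively charged nitrogen, and so expected no delocalization to help the negative charge; the product is in fact an azomethine ylide, with the lone pair on C1 conjugated with the C3-N6 double bond. The amino group on C3 was thought to help the cationic part only. The new bond to oxygen should, to the forecaster, be weaker than the carbon-carbon bond given up.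

Where, then, would the saddle point lie? The forecaster concluded that a transition state leading to such a product should look like that product. It expected the breaking bond to be stretched beyond a normal single bond. It expected the forming bond to be already fairly short, since the oxygen should be well engaged before the carbanion could be tolerated. From the strong bond, the poor migrating group and the separated charges, it inferred that the barrier would be very large.

Now the geometry that the calculation finds, starting with the new bond. The optimised saddle point has a C7-O4 distance of 1.38 Å at the transition state, and the path ends with a C7-O4 distance of 1.30 Å at the product end of the path. On this length, the blind forecast of 1.90 Å for C7-O4 at the transition state was 0.52 Å too long.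

How long has the old bond become? The path starts from a C1-C7 distance of 1.47 Å at the reactant end of the path, and at the top of the path the structure shows a C1-C7 distance of 2.33 Å at the transition state. The forecast of 2.10 Å for C1-C7 was 0.23 Å too short.

How much bonding lies in these distances? A word on terms is needed here: by bond order is meant the Wiberg bond order in the IAO basis, by charge the IAO charge, at B3LYP-D3(BJ)/def2-SVP. The computed structure carries a C7-O4 bond order of 0.97 at the transition state and a C1-C7 bond order of 0.27. Expressed as progress, C7-O4 stands at 85% of its change in bond order, and C1-C7 stands at 75% of its change in bond order. The urea part of the ring takes part as well, with a C1-N6 bond order of 1.16 and a C3-O4 bond order of 1.06.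

Where does the charge go? The methylene carbon begins with a charge of -0.15 e on C1 at the reactant end of the path and reaches the saddle point with a charge of -0.41 e on C1 at the transition state. The oxygen goes from a charge of -0.52 e on O4 at the reactant end of the path to a charge of -0.27 e on O4 at the transition state.

What does this say about the place of the saddle point on the path? In the calculation the path has a single stage, and the two forming and breaking bonds have made 80% of their change in bond order on average at the transition state. As to that place, the blind forecast that the transition state would be late holds: the saddle point is late.

How high is the climb? For the energies a convention comes in: what follows is electronic energy at ωB97M-V/def2-TZVP on geometries from B3LYP-D3(BJ)/def2-SVP in the gas phase wherever nothing else is named, with each barrier counted from the minimum at the reactant end of the path. Between its two ends the step has a reaction energy of 89.5 kcal/mol in electronic energy between the minima at the two ends of the path at ωB97M-V/def2-TZVP//B3LYP-D3(BJ)/def2-SVP in the gas phase. The migration of C7 passes over a barrier of 107.1 kcal/mol in electronic energy above the minimum at the reactant end of the path at ωB97M-V/def2-TZVP//B3LYP-D3(BJ)/def2-SVP in the gas phase. Regarding this height, the blind forecast of 75.0 kcal/mol for the barrier in electronic energy above the minimum at the reactant end of the path at ωB97M-V/def2-TZVP//B3LYP-D3(BJ)/def2-SVP in the gas phase was 32.1 kcal/mol too low.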